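`C[Si](C)(C)[C:1]1=[C:6](C)[C:9](=O)[C:8](=[O:2])[O:5]1`

A trimethylsilyl group sits on C1 and a methyl group on C6, and these two carbons share the one carbon-carbon double bond of the ring in the reaction as drawn: `C[Si](C)(C)[C:1]1=[C:6](C)[C:9](=O)[C:8](=[O:2])[O:5]1>>C[Si](C)(C)[C:1]([C:6](C)=[C:9]=O)=[O:5].[C-:8]#[O+:2]`. The step drawn here, read from left to right, is a loss of carbon monoxide from a furan-2,3-dione to an alpha-oxoketene.

The molecule on the left, `C[C:6]1=[C:1]([Si](C)(C)C)[O:5][C:8](=[O:2])[C:9]1=O`, is a five-membered ring of four carbons and one oxygen. Going round from C1, the ring runs through C6, C9, C8 and O5 and back to C1. C1 bears silicon as its one substituent outside the ring, and C6 bears the methyl carbon. Next to C6 stands C9, a ketone carbon with its own oxygen held by a double bond. Next to C9 stands C8, which holds O2 by a double bond and O5 by a single bond. C8, O2 and O5 form the ester group of the ring. The two carbonyl carbons C8 and C9 are directly bonded, and O5 links C8 to the silicon-bearing carbon C1.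

Two bonds break, and both are at C8: O5-C8 and C8-C9. C8 leaves the ring with O2 as `[C-:8]#[O+:2]`, where C8-O2 rises to a triple bond, with a formal negative charge on C8 and a formal positive charge on O2. The other four ring atoms stay bonded in a chain, `C[C:6](=[C:9]=O)[C:1](=[O:5])[Si](C)(C)C`, and no ring remains. In this open molecule O5-C1 rises to a double bond and C6-C1 drops to a single bond, which gives a ketone carbon C1 bearing the trimethylsilyl group. C9-C6 rises to a double bond, and C9 keeps its oxygen, which gives the ketene unit with the methyl group on C6. One molecule stands on the left of the arrow and two on the right, and the bonds to silicon and to the methyl carbon stand unchanged on both sides.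

B3LYP-D3(BJ)/def2-SVP for energies, geometries and harmonic frequencies alike, an ideal gas at 298.15 K and 1 atm; in this class one molecule passes through the saddle point, and barriers count from the reactant at its lowest located minimum. From electronic to Gibbs free energy a barrier adds three changes: zero-point energy, thermal enthalpy, and entropy times minus the temperature. In electronic energy 34.9 kcal/mol, in free energy 31.5 kcal/mol: this reaction's correction comes to -3.4 kcal/mol. By itself the entropy term is -1.3 kcal/mol: on one molecule's way to the saddle point, translation and nearly all rotation stay as they were. 313 reactions of the class are counted: their median correction is -4.0 kcal/mol, and four of five run from -4.5 kcal/mol to -3.2 kcal/mol; here it lies inside that range. For a further reaction of the class: its electronic barrier less 4.0 kcal/mol, margin 0.8 kcal/mol: enough in at least four of five counted reactions. For this reaction the median correction gives 30.9 kcal/mol, the computed barrier 31.5 kcal/mol: a gap of 0.6 kcal/mol, inside the margin.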